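In `Clc1ccc(-[n:5]2[n:1][n:4][c:3](-c3ccccc3)[n:8]2)cc1>>Clc1ccc([N-:5][N+:8]#[C:3]c2ccccc2)cc1.[N:1]#[N:4]`, two bonds have to break, C3-N4 and N5-N1, and two bonds are drawn as triple bonds on the product side, C3-N8 and N1-N4. The step drawn here, read from left to right, is a loss of dinitrogen from a 2,5-disubstituted tetrazole to a nitrile imine.

The reactant is a five-membered ring of four nitrogen atoms and one carbon atom. Going round it, the atoms run N5, N1, N4, C3, N8 and back to N5. N5 carries a para-chlorophenyl group and C3 carries a phenyl group, while N1, N4 and N8 carry no substituent. The reactant as drawn bears no formal charge on any ring atom.

N1 and N4 are neighbours in the ring. Each of them is joined to the remaining ring atoms by one bond: N1 to N5, and N4 to C3. Breaking N5-N1 and C3-N4 opens the ring in two places and divides its five atoms into a pair, N1 and N4, and a chain of three, C3, N8 and N5. Both substituted ring atoms belong to the chain, with N8 between them. N5 and N8 remain bonded on both sides of the arrow, and each substituent remains on its atom. The chlorine atom stands para to N5 on its benzene ring and takes no part in the bond changes.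

The pair N1 and N4 departs as dinitrogen, with N1-N4 drawn as a triple bond and no substituent on either atom. New in the other product are the triple bond C3-N8 and two formal charges: N8 bears a positive charge and N5, still carrying the para-chlorophenyl group, a negative one.

Both barriers count from the reactant at its lowest located minimum, at B3LYP-D3(BJ)/def2-SVP, with geometries and harmonic frequencies of that level, as an ideal gas at 298.15 K and 1 atm; in this class one molecule passes through the saddle point. Added here are the changes in zero-point energy and thermal enthalpy and the entropy term, which is minus the temperature times the change in entropy. The barrier goes from 38.1 kcal/mol in electronic energy to 33.4 kcal/mol in free energy: by -4.7 kcal/mol. One molecule keeps its translation and nearly all its rotation: the entropy term alone comes to -1.8 kcal/mol. In the 197 reactions counted for this class the median correction is -4.7 kcal/mol, four in five from -5.0 kcal/mol to -4.1 kcal/mol; here it lies inside that range. Among these reactions a correction of -4.7 kcal/mol brought the electronic barrier to the one in free energy, within a margin of 0.6 kcal/mol, in at least four cases in five. Here: 38.1 kcal/mol less 4.7 kcal/mol leaves 33.4 kcal/mol, against 33.4 kcal/mol computed: 0.0 kcal/mol apart, inside the margin.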